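`C[C:3](c1ccccc1-n1cc(-c2ccccc2)nn1)=[O:7].[FeH2:6]<-1<-2(<-[C-]#[O+])<-[P:2](C)(CC[NH:5]1CC[P:1]2(C)C)C`

The organic partner is an aryl methyl ketone: C3 carries O7 as a carbonyl group, a methyl group and a benzene ring, and a ring carbon ortho to the acetyl group bears a triazole ring, joined through nitrogen, with a phenyl group on its far carbon. The step joins this ketone and an iron dihydride: `C[C:3](c1ccccc1-n1cc(-c2ccccc2)nn1)=[O:7].[FeH2:6]<-1<-2(<-[C-]#[O+])<-[P:2](C)(CC[NH:5]1CC[P:1]2(C)C)C>>C[C@@H:3](c1ccccc1-n1cc(-c2ccccc2)nn1)[O-:7].[FeH+:6]<-1<-2(<-[P:1](C)(C)CC[NH:5]1CC[P:2]2(C)C)<-[C-]#[O+]`. The step is the shift of a hydride from a pincer complex of iron to a carbonyl group, as far as the ion pair. The two drawn molecules make up a single complex at the start. At the start Fe6 holds carbon monoxide and an amine pincer with two dimethylphosphino arms, along with the hydrides H6a and H6b, and N5 bears H5. Each arm reaches N5 through an ethylene chain, closing a five-membered ring at Fe6. The source of energies and coordinates is OrbMol v2, which is a neural network potential. At the finish C3 holds O7, the former H6a, the methyl group and the aryl ring, while Fe6 keeps H6b, the carbon monoxide and the pincer. In the drawing C3-H6a forms, and Fe6-H6a breaks.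

The forecaster had the structures, the type of step, the method and a remark on the start, but no number. The forecaster began with H6a opposite H6b, a very strong donor, which left the Fe6-H6a bond weak and H6a strongly hydridic. The forecaster reasoned that the electron-rich phosphine arms added to this and that only the lone carbon monoxide withdrew density, making the metal a powerful hydride donor. The amine proton H5 was taken to form a hydrogen bond to O7, polarising the carbonyl group and holding the ketone in place, and this contact was thought to strengthen as charge built on O7, which pointed to a low saddle point. The ketone was judged a moderately good acceptor, helped a little by the triazolyl ring, which limited conjugation and pulled electrons away, although the ortho bulk and the methyl group hindered approach. Separating charge in the gas phase looked costly, yet the cation and alkoxide were thought to stay tightly paired, and the vacant site on the cation to be eased by the remaining hydride and the phosphines. These costs and gains seemed almost to cancel, leaving the step slightly uphill. With a low barrier and so little energy change, the forecaster placed the saddle point slightly early, with Fe6-H6a only modestly stretched and H6a still far from C3.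

OrbMol v2 aims to copy ωB97M-V/def2-TZVPD, and a small network trained at this level on similar steps corrected its electronic energies. All three points were computed with paired spins, as a singlet. The zero is the first minimum, with gas-phase electronic energy. The step takes a climb of 9.0 kcal/mol to the saddle point. The start is one located arrangement of the partners, in one conformer, which need not be the lowest. The second minimum sits 5.0 kcal/mol above the first, which leaves 4.0 kcal/mol for the reverse step. Zero-point energy is left out of the electronic energies, and a hydrogen moves in this step.

At the top C3-H6a comes to 1.61 Å, and Fe6-H6a comes to 1.71 Å at the top. O7···H5 stands at 1.70 Å at the top, and N5-H5 is 1.04 Å at the top. O7-C3 reads 1.26 Å at the top. Around the metal, Fe6-H6b comes to 1.53 Å at the top, and Fe6-N5 comes to 2.06 Å at the top. Fe6-P1 stands at 2.18 Å at the top, and at the top Fe6-P2 measures 2.19 Å. At the end H5 is still on N5 and holds O7, and the two ions lie together as a pair, and though it is not drawn, at the end H6a is still held by Fe6 as well. Bond lengths at the start and the end are left out, as too few were checked.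

The guess of 9.0 kcal/mol for the barrier met the computed value, and the guess for the end minus the start, 1.0 kcal/mol, was 4.0 kcal/mol too low. The guess for C3-H6a in the transition structure, 1.70 Å, came out 0.09 Å too long, and the guess of 1.63 Å for Fe6-H6a at the saddle was 0.08 Å too short.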